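On first seeing `[CH:2]#[N+:8][CH2-:6].COC(=O)c1ccc([C:4]#[CH:9])cc1>>COC(=O)c1ccc([C:4]2=[CH:9][CH2:6][N:8]=[CH:2]2)cc1`, the forecaster pictured a three-atom dipole closing a five-membered ring across a triple bond. As drawn, from left to right, this step is a 1,3-dipolar cycloaddition of a nitrile ylide to an alkyne. Partner A is `[CH:2]#[N+:8][CH2-:6]`, which bears C2, C6 and N8, and partner B is `[CH:9]#[C:4]c1ccc(C(=O)OC)cc1`, which bears C4 and C9.

Reading the drawing, for later me. Partner A is a chain of three heavy atoms: C2, N8 and C6. N8 carries the formal positive charge and C6 the formal negative one. C2 bears one hydrogen and is tied to N8 by the triple bond, while C6 is the methylene end. In partner B, C9 is the terminal alkyne carbon with its hydrogen, and C4 is the alkyne carbon attached to the benzene ring. The ester group stands para to the alkyne on that ring. Neither the ring nor the ester group carries a label, and the bond changes all sit on the labelled atoms. The product ring runs C4, C9, C6, N8, C2 and back to C4. C6 ends up as a methylene between C9 and N8, and C2 keeps its hydrogen between N8 and C4. The new bonds are C2-C4 and C6-C9, and the drawing marks no bond as broken.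

Now the forecast. The forecaster reasoned that two new bonds with none broken should make the step strongly exothermic, and that the transition state should then come early on the path. It reasoned, probably mistakenly, that the highest occupied orbital of the dipole should have its largest lobe on C6, with the smaller lobe on C2; the usual picture of this nitrile ylide puts the larger lobe on C2. The forecaster argued that the para ester group would drain density through the ring, which should leave the alkyne electron-poor. The empty orbital of the alkyne was expected to be largest on C9, and conjugation with the aryl ring should leave the smaller coefficient on C4. The forecaster concluded that donation from dipole to alkyne should be the main interaction, and that the C6-C9 contact should carry the greater share of the bonding. An unequal saddle point would follow, with C6-C9 the tighter contact and C2-C4 clearly the looser one. The forecaster judged that cheap distortion of the dipole and a strong orbital interaction should decide the barrier, and that aryl conjugation at C4 should add some distortion cost at the alkyne.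

Now the calculation, beginning with the shape of the path: the path runs in one stage. The two new bonds settle to C2-C4 at 1.48 Å at the product end of the path and C6-C9 at 1.50 Å. Back along the path, the contact on the nitrile side comes to C2-C4 at 2.55 Å at the transition state. The forecast of 2.60 Å for C2-C4 came out 0.05 Å too long, which counts as a hit. The contact on the methylene side stands at C6-C9 at 2.37 Å. The forecast of 2.25 Å for C6-C9 came out 0.12 Å too short, which counts as a hit.

Next, how far the bonding has moved. Bond orders are Wiberg bond orders in the IAO basis and charges are IAO charges, at B3LYP-D3(BJ)/def2-SVP. The new pair shows C2-C4 with a bond order of 0.17 at the transition state and C6-C9 with a bond order of 0.24. Inside the partners, the optimised structure has C4-C9 with a bond order of 2.59 and N8-C6 with a bond order of 1.45. C2-C4 has made 15% of its change in bond order, and C6-C9 has made 23% of its change in bond order. The two forming bonds have made 19% of their change in bond order on average. The blind forecast that the transition state would be early holds: this is an early transition state.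

Energies next: unless something else is named, an energy here is an electronic energy at ωB97M-V/def2-TZVP on geometries from B3LYP-D3(BJ)/def2-SVP in the gas phase, and a barrier is counted from the separated molecules. For the separate molecules, partner A has the HOMO of partner A at -5.8 eV at B3LYP-D3(BJ)/def2-SVP and the LUMO of partner A at -0.4 eV at B3LYP-D3(BJ)/def2-SVP. Partner B has the HOMO of partner B at -6.8 eV at B3LYP-D3(BJ)/def2-SVP and the LUMO of partner B at -1.9 eV at B3LYP-D3(BJ)/def2-SVP. Across the pair, the gap from the HOMO of partner B to the LUMO of partner A at B3LYP-D3(BJ)/def2-SVP, 6.3 eV, is larger than the gap from the HOMO of partner A to the LUMO of partner B at B3LYP-D3(BJ)/def2-SVP, 3.9 eV. On the cost of reaching the saddle geometry, the electronic distortion energy of partner A at B3LYP-D3(BJ)/def2-SVP in the gas phase, 10.0 kcal/mol, is larger than that of partner B, 6.3 kcal/mol. Against that cost stands an electronic interaction energy of -10.2 kcal/mol between the two distorted partners at the transition state at B3LYP-D3(BJ)/def2-SVP in the gas phase. The step as a whole comes with a -95.1 kcal/mol reaction energy in electronic energy between the separate, relaxed molecules of the two sides at ωB97M-V/def2-TZVP//B3LYP-D3(BJ)/def2-SVP in the gas phase.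

That leaves the height of the climb. Across the methods, the barrier in electronic energy above the separated molecules in the gas phase, always with the saddle point and the minima on both sides as optimised at B3LYP-D3(BJ)/def2-SVP, comes to 6.0 kcal/mol at B3LYP-D3(BJ)/def2-SVP, 8.9 kcal/mol at M06-2X/def2-TZVP, 5.6 kcal/mol at PBE0-D3(BJ)/def2-TZVP, 8.4 kcal/mol at ωB97X-D/def2-SVP and 8.5 kcal/mol at ωB97M-V/def2-TZVP. The blind forecast of 8.5 kcal/mol for the barrier in electronic energy above the separated molecules at ωB97M-V/def2-TZVP//B3LYP-D3(BJ)/def2-SVP in the gas phase came out exactly right, which counts as a hit.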